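When this sulfonyl diene meets the aldehyde, which diene end bonds to which aldehyde atom, and how high is each barrier?

Let us start with the drawings. The diene is `CS(=O)(=O)[C:7]([CH:4]=[CH2:2])=[CH2:3]`. The methylsulfonyl group sits on C7, and C7 is doubly bonded to the methylene end C3. C7 is also singly bonded to C4, which is doubly bonded to the methylene end C2. So C3 is one bond from the carbon that carries the sulfonyl group, and C2 is two bonds from it. The aldehyde is `FC[CH:8]=[O:5]`. Its carbon C8 carries a hydrogen and a fluoromethyl group, and it is doubly bonded to O5.

Now the fork. On the meta paths, drawn here as `CS(=O)(=O)[C:7]([CH:4]=[CH2:2])=[CH2:3].FC[CH:8]=[O:5]>>CS(=O)(=O)[C:7]1=[CH:4][CH2:2][O:5][C@@H:8](CF)[CH2:3]1`, C3-C8 and C2-O5 form. On the para paths, drawn here as `CS(=O)(=O)[C:7]([CH:4]=[CH2:2])=[CH2:3].FC[CH:8]=[O:5]>>CS(=O)(=O)[C:7]1=[CH:4][CH2:2][C@H:8](CF)[O:5][CH2:3]1`, C2-C8 and C3-O5 form. The new ring in each product has six atoms. In the same step C7-C4 rises to a double bond, while C3-C7, C4-C2 and C8-O5 each drop to a single bond. Each connectivity comes in an endo and an exo form, which gives four paths.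

From these drawings the forecaster reasoned that the sulfonyl group would make C3 the electrophilic end of the diene and leave C2 the nucleophilic one. The aldehyde should be polarized the opposite way, with C8 as its electrophilic end and O5 as its nucleophilic end. The forecaster expected that C2 would bond to C8 and O5 to C3, which would put both para paths below both meta paths. The forecaster thought that the endo arrangement would suffer repulsion around the fluoromethyl group, which would give exo a slight edge within each connectivity. The forecaster expected that the barriers would run exo para, endo para, exo meta, endo meta, going upward.

Energies are given in electronic energy at ωB97M-V/def2-TZVP//B3LYP-D3(BJ)/def2-SVP in the gas phase and a barrier is counted from the separated molecules, unless something else is named. Now the four barriers. The blind forecast that the barriers would rise in the order the exo para path, the endo para path, the exo meta path and the endo meta path does not hold: in rising order of the barrier in electronic energy above the separated molecules at ωB97M-V/def2-TZVP//B3LYP-D3(BJ)/def2-SVP in the gas phase: the endo para path, 18.7 kcal/mol; the exo para path, 20.5 kcal/mol; the endo meta path, 23.4 kcal/mol, and the exo meta path, 23.8 kcal/mol, about the same. Across the series the calculation has a range of 5.1 kcal/mol between the lowest and the highest value of the barrier in electronic energy above the separated molecules at ωB97M-V/def2-TZVP//B3LYP-D3(BJ)/def2-SVP in the gas phase in the series.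

Take the two para paths. The endo para path is favoured over the exo para path, of the paths computed. Between those two, the barrier in electronic energy above the separated molecules at ωB97M-V/def2-TZVP//B3LYP-D3(BJ)/def2-SVP in the gas phase of the exo para path lies 1.8 kcal/mol above that of the endo para path. Across the two endo paths, the barrier in electronic energy above the separated molecules at ωB97M-V/def2-TZVP//B3LYP-D3(BJ)/def2-SVP in the gas phase of the endo meta path lies 4.7 kcal/mol above that of the endo para path.

What do the saddle points look like? By bond order is meant the Wiberg bond order in the IAO basis, by charge the IAO charge, at B3LYP-D3(BJ)/def2-SVP. In each, the reacting atoms form a ring of six atoms. The transition state is central in all four paths. On average the two forming bonds stand at 42% of their change in bond order at the transition state of the endo para path, with a synchronicity of 0.99 at the transition state of the endo para path. C2-C8 and C3-O5 are about equally far along at the transition state of the endo para path. The exo para structure comes next: on average the two forming bonds stand at 40% of their change in bond order at the transition state of the exo para path, with a synchronicity of 0.94 at the transition state of the exo para path. Among the meta structures, on average the two forming bonds stand at 41% of their change in bond order at the transition state of the endo meta path, with a synchronicity of 0.84 at the transition state of the endo meta path. Its exo partner reads alike in form: on average the two forming bonds stand at 40% of their change in bond order at the transition state of the exo meta path, with a synchronicity of 0.92 at the transition state of the exo meta path.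

Next, the charges on the four atoms that carry the new bonds. At the diene ends the endo para structure has C2 with a charge of -0.29 e at the transition state of the endo para path and C3 with a charge of -0.12 e. Its aldehyde atoms are C8 with a charge of 0.17 e and O5 with a charge of -0.42 e. The exo para structure has C2 with a charge of -0.28 e at the transition state of the exo para path and C3 with a charge of -0.11 e. Its aldehyde atoms are C8 with a charge of 0.15 e and O5 with a charge of -0.44 e. On the endo meta side the diene ends are C3 with a charge of -0.28 e at the transition state of the endo meta path and C2 with a charge of -0.12 e. The aldehyde atoms there are C8 with a charge of 0.16 e and O5 with a charge of -0.43 e. On the exo meta side the diene ends are C3 with a charge of -0.29 e at the transition state of the exo meta path and C2 with a charge of -0.12 e. The aldehyde atoms there are C8 with a charge of 0.15 e and O5 with a charge of -0.42 e.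

And the products? In rising order of the reaction energy in electronic energy between the separate, relaxed molecules of the two sides at ωB97M-V/def2-TZVP//B3LYP-D3(BJ)/def2-SVP in the gas phase: the endo meta path, -33.4 kcal/mol, and the exo meta path, -33.4 kcal/mol, and the endo para path, -32.7 kcal/mol, and the exo para path, -32.7 kcal/mol, about the same.

The energies from the geometry optimisations themselves complete the account. Here the calculation has a barrier on the endo para path of 12.1 kcal/mol in electronic energy above the separated molecules at B3LYP-D3(BJ)/def2-SVP in the gas phase. Beside it stands a barrier on the exo para path of 14.9 kcal/mol in electronic energy above the separated molecules at B3LYP-D3(BJ)/def2-SVP in the gas phase. There is also a barrier on the endo meta path of 16.1 kcal/mol in electronic energy above the separated molecules at B3LYP-D3(BJ)/def2-SVP in the gas phase. Completing the set is a barrier on the exo meta path of 17.7 kcal/mol in electronic energy above the separated molecules at B3LYP-D3(BJ)/def2-SVP in the gas phase.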